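The first thought on seeing the structures would go to the five-membered ring on the left, the one that carries the furan. The step as drawn is `CC(=O)Oc1ccc(-[c:5]2[n:9][s:3][c:4](=O)[o:1]2)o1>>CC(=O)Oc1ccc([C:5]#[N+:9][S-:3])o1.O=[C:4]=[O:1]`. The step drawn here, read from left to right, is a loss of carbon dioxide from a 1,3,4-oxathiazol-2-one to a nitrile sulfide.

The labels can be read off the drawing. The ring runs from O1 to C4, on to S3 and N9, then to C5 and back to O1. C4 carries the exocyclic carbonyl oxygen. C5 carries the furan, and the acetoxy group sits on the furan carbon at the other side of the furan oxygen. Two ring bonds break, C5-O1 and S3-C4. O1 and C4 leave with the carbonyl oxygen as carbon dioxide, in which C4-O1 is drawn as a double bond. In the other product C5-N9 is drawn as a triple bond, with a formal positive charge on N9 and a formal negative charge on S3. The furan and its acetoxy group stay on C5 on both sides of the arrow.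

The forecaster reasoned that the release of a very stable triatomic and the gain of a carbon-nitrogen triple bond would drive the step. It thought that the loss of the ring and the creation of an unstable nitrile sulfide would stand against that gain. The forecaster expected a ring that lasts at room temperature and fragments on moderate heating, and it guessed a barrier to suit such a ring. The two breaking bonds were expected to differ in character. The forecaster pictured S3-C4 as a long, soft bond to a carbonyl carbon made electron-poor by its two oxygens. That bond should loosen first and farthest, and it was thought to be close to cleaved at the saddle point. The forecaster pictured C5-O1 as a shorter bond with partial double-bond character from the ring conjugation and from the donation of O1. That bond should lag and should be only moderately stretched at the saddle point. The forecaster concluded that the saddle point should lie near the middle of the path. It reasoned that both bonds would be partly broken there. It thought that the carbon dioxide fragment would not yet be linear and that the nitrile sulfide would not yet be formed.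

The energies come first. For these, barriers are counted from the minimum at the reactant end of the path; unless something else is named they are given in electronic energy, in the gas phase, at PBE0-D3(BJ)/def2-TZVP//B3LYP-D3(BJ)/def2-SVP. Between the two ends of the step the calculation yields a reaction energy in electronic energy between the minima at the two ends of the path at PBE0-D3(BJ)/def2-TZVP//B3LYP-D3(BJ)/def2-SVP in the gas phase that comes to 17.2 kcal/mol. The height of the saddle point has been evaluated with several functionals. Keeping the structures of the saddle point and of the minima on both sides as B3LYP-D3(BJ)/def2-SVP gave them, the barrier in electronic energy above the minimum at the reactant end of the path in the gas phase is 34.7 kcal/mol at B3LYP-D3(BJ)/def2-SVP, 41.7 kcal/mol at M06-2X/def2-TZVP, 41.1 kcal/mol at ωB97X-D/def2-SVP, 41.0 kcal/mol at ωB97X-D/def2-TZVP and 40.9 kcal/mol at PBE0-D3(BJ)/def2-TZVP. The blind forecast of 32.0 kcal/mol for the barrier in electronic energy above the minimum at the reactant end of the path at PBE0-D3(BJ)/def2-TZVP//B3LYP-D3(BJ)/def2-SVP in the gas phase lies 8.9 kcal/mol under the calculated value.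

Continuum models of acetonitrile bear on the barrier as well: going from the gas phase to a conductor-like polarizable continuum model of acetonitrile at B3LYP-D3(BJ)/def2-SVP, in electronic energy, lowers the barrier, counted from the reactant at its lowest located minimum, by 1.9 kcal/mol, and going from the gas phase to the SMD (solvation model based on density) continuum model of acetonitrile at B3LYP-D3(BJ)/def2-SVP, in electronic energy, lowers the barrier, counted from the reactant at its lowest located minimum, by 2.2 kcal/mol. Toluene comes next: going from the gas phase to a conductor-like polarizable continuum model of toluene at B3LYP-D3(BJ)/def2-SVP, in electronic energy, moves the barrier, counted from the reactant at its lowest located minimum, by 1.0 kcal/mol, which counts as about the same, and going from the gas phase to the SMD (solvation model based on density) continuum model of toluene at B3LYP-D3(BJ)/def2-SVP, in electronic energy, lowers the barrier, counted from the reactant at its lowest located minimum, by 1.4 kcal/mol.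

The distances in the ring are the next question. The optimised structure has C5-O1 at 1.37 Å at the reactant end of the path, and the saddle point of the path has C5-O1 at 2.03 Å at the transition state. The forecast of 1.85 Å for C5-O1 is 0.18 Å shorter than the calculated value. The sulfur-carbon bond opens with S3-C4 at 1.79 Å at the reactant end of the path, and the saddle point of the path has S3-C4 at 2.13 Å at the transition state. The forecast of 2.45 Å for S3-C4 is 0.32 Å longer than the calculated value.

What remains is the look of the saddle point. Here by bond order is meant the Wiberg bond order in the IAO basis, by charge the IAO charge, at B3LYP-D3(BJ)/def2-SVP. In the breaking bonds, the bond order of S3-C4 at the transition state, 0.58, is larger than that of C5-O1, 0.28. Inside the two fragments, the bonds that stay carry a C5-N9 bond order of 2.15 at the transition state and a C4-O1 bond order of 1.52. On the sulfur, the calculation has 0.35 e on S3 at the reactant end of the path and 0.14 e on S3 at the transition state. On the oxygen of the departing fragment, it has -0.30 e on O1 at the reactant end of the path and -0.43 e on O1 at the transition state. C5-O1 has covered 73% of the way to its product bond order, and S3-C4 has covered 45% of the way to its product bond order. The two breaking bonds have made 59% of their change in bond order on average. Along the path C5-O1 changes before S3-C4. The blind forecast that S3-C4 would loosen first and farthest, with C5-O1 lagging, does not hold. The path has a single stage. The blind forecast that the transition state would be central holds: the transition state is central.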